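`C[B:2](C)[O:9][CH:4]=[CH2:5].FC(F)[CH:6]=[O:3]`

The ring of atoms in which the bonds change has six members, B2, O9, C4, C5, C6 and O3, and at the transition state it is a chair; the step as drawn is `C[B:2](C)[O:9][CH:4]=[CH2:5].FC(F)[CH:6]=[O:3]>>C[B:2](C)[O:3][C@@H:6](C(F)F)[CH2:5][CH:4]=[O:9]`.

The step drawn here, read from left to right, is an aldol addition of a boron enolate to an aldehyde over a ring of six in which boron passes from the enolate's oxygen to the aldehyde's.

Two molecules stand on the left. The enolate `[CH2:5]=[CH:4][O:9][B:2](C)C` has its oxygen O9 bonded to B2 and to C4, and C4 is joined by a double bond to the terminal carbon C5. The aldehyde `[O:3]=[CH:6]C(F)F` has C6 joined by a double bond to O3. One molecule stands on the right, `C[B:2](C)[O:3][C@H:6]([CH2:5][CH:4]=[O:9])C(F)F`: its carbon chain runs from C4, now an aldehyde carbon bearing O9, through C5 to C6, and O3 on C6 carries boron. Two bonds are new on the product side: C5-C6, which joins the two carbon frameworks, and B2-O3. One bond is gone: O9-B2. In the part that came from the enolate, C4-O9 rises to a double bond and C5-C4 drops to a single bond; in the part that came from the aldehyde, O3-C6 drops to a single bond. B2 bears two methyl groups and C6 a difluoromethyl group, while C4 and C6 each bear one hydrogen. C6 is a stereocentre in the product, drawn as one configuration.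

Both reaction energies are taken between the separate, relaxed molecules of the two sides, the reactant side's energy being taken off the product side's; geometries, harmonic frequencies and energies are all computed at B3LYP-D3(BJ)/def2-SVP in the gas phase; the class is one in which two molecules become one; each species counts as an ideal gas at 1 atm, 298.15 K; what is called the entropy term is minus the temperature times the change of entropy: plus where entropy is lost, minus where it is gained. This step has an electronic reaction energy of -37.0 kcal/mol; in free energy it stands at -20.6 kcal/mol: a correction of +16.4 kcal/mol. The entropy term alone comes to +13.7 kcal/mol: the product is one molecule where two moved and turned freely, and that motion is now vibration; zero-point energy and thermal enthalpy account for the other +2.7 kcal/mol of the correction. Class aside, over 30,148 computed steps in which two molecules become one, none larger than 28 non-hydrogen atoms, the median correction is +18.1 kcal/mol, four in five from +16.0 kcal/mol to +19.8 kcal/mol; without a class to go by, the rule by the count of molecules gives the estimate: the electronic reaction energy plus 18.1 kcal/mol, with a margin of 2.1 kcal/mol. That margin comes from the classes counted, most of them cycloadditions, and does not hold for every class: many steps that join two molecules add only about 15 kcal/mol. Narrowed to this class (70 counted steps) the median correction is +16.3 kcal/mol and four in five fall between +15.0 kcal/mol and +16.9 kcal/mol; this step lies inside that range. With the class known, add 16.3 kcal/mol to a further step's electronic reaction energy to get the one in free energy, with a margin of 1.3 kcal/mol, which is that range's greatest distance from the median and holds at least four in five of the counted corrections; the two margins come from how far the corrections scatter; the error of the level itself is in neither. Here the rule by the count of molecules yields -18.9 kcal/mol and the calculation -20.6 kcal/mol: a gap of 1.7 kcal/mol, inside that rule's margin of 2.1 kcal/mol. The class's rule yields -37.0 kcal/mol plus 16.3 kcal/mol, that is -20.7 kcal/mol, and leaves 0.1 kcal/mol to the computed -20.6 kcal/mol: inside the class's margin of 1.3 kcal/mol; here the class's rule comes nearer.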